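How high is the barrier when an amide turns about the bond joining its carbonyl carbon to a nitrogen that carries an aromatic ring? The drawings of `[C@@H:2]1(C[C@@H]1c1cccc(c1)F)[C:1]([NH:4][c:5]1c(cccc1)F)=[O:3]`, molecule A, and `n1c(=O)[nH]cc([c:12]1[NH:7][C:8](CCCS(=[O:9])(=O)c1ccccc1)=[O:11])F`, molecule B, pose that question twice. In each the step is a rotation about the carbon-nitrogen bond in an N-aryl amide. At the moving part the two drawings share a carbonyl carbon, its oxygen, a nitrogen with a single hydrogen, and an aromatic ring carbon on that nitrogen. They part at the substituents. In molecule A, C1 is bonded to C2 of a cyclopropane ring whose other substituted carbon holds a fluorophenyl group, and N4 is bonded to C5 of a second fluorophenyl ring, with fluorine on the ring carbon beside C5. In molecule B, C8 opens a chain of methylene groups ending at a phenyl sulfone, where O9 is one sulfonyl oxygen, and N7 is bonded to C12 of a fluorinated pyrimidinone ring. The geometries and energies were obtained with a neural network potential, OrbMol v2. The turn about C1-N4 is read first from the atoms around the nitrogen. The side of O3 of molecule A is held by C5 at the outset and by H4 at the finish. At the outset the dihedral angle O3-C1-N4-C5 of molecule A is about 0°, at the top -61°, at the finish about -170°, and the torsion O3-C1-N4-H4 of molecule A goes from about 175° at the outset to 69° at the top and to about 10° at the finish. At the top C5 and H4 of molecule A straddle the carbonyl plane and lean toward O3. At the outset C1-N4 of molecule A is 1.37 Å, at the top 1.45 Å, at the finish 1.38 Å, and the angle sum at N4 of molecule A reads about 340° at the top, against 360° at the outset and 360° at the finish. C1-O3 of molecule A is 1.22 Å at the outset, 1.20 Å at the top and 1.22 Å at the finish, and at the outset C1-C2 of molecule A is 1.49 Å, at the top 1.48 Å, at the finish 1.49 Å. A turn about N4-C5 of molecule A comes with the motion. The turn about C8-N7 carries the other carbonyl oxygen, O11, between the same kinds of neighbour. The side of O11 of molecule B is held by H7 at the outset and by C12 at the finish. At the outset C8-N7 of molecule B is 1.40 Å, at the top 1.44 Å, at the finish 1.40 Å. H7 sits on N7, and O9 sits on the sulfur at the end of the chain from C8. The distance H7···O9 of molecule B moves from 3.5 Å through 2.3 Å at the top to 2.9 Å. OrbMol v2 was built to copy ωB97M-V with def2-TZVPD. That leaves the energies of the three points on each path. Counting starts at the starting form, in gas-phase electronic energy. The calculation places a saddle point 16.1 kcal/mol above the start for molecule A and gives an 8.9 kcal/mol barrier for molecule B. One starting conformer of each molecule was followed. Counted from the start, the final form of molecule A is 2.0 kcal/mol higher, leaving a barrier of 14.1 kcal/mol for the way back of molecule A. Counted from the start, the final form of molecule B is 3.3 kcal/mol higher. One way over the top was found for each molecule, and more may exist. Taken from the same zero, the two saddle points can be set side by side. Molecule A has the higher barrier, 7.2 kcal/mol above that of molecule B. Across the axis, the first drawing pairs a cyclopropane with a fluorophenyl ring, and the second pairs a sulfone chain with a pyrimidinone ring. These are different molecules, so a gap in barrier need not come from the axis alone.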